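`[N-:7]=[N+:2]=[O:3].c1cncc(C[C:5]#[CH:1])c1`

Five atoms make up the ring in which the bonds change: O3, N2 and N7 from one reactant, C5 and C1 from the other. The reaction as drawn is `[N-:7]=[N+:2]=[O:3].c1cncc(C[C:5]#[CH:1])c1>>c1cncc(C[c:5]2[o:3][n:2][n:7][cH:1]2)c1`.

One partner, `[N-:7]=[N+:2]=[O:3]`, is a chain of three atoms. N2 stands in the middle, bonded to O3 at one end and to N7 at the other; it carries the formal positive charge, and N7 carries the formal negative charge. The other partner, `c1cncc(C[C:5]#[CH:1])c1`, ends in a carbon-carbon triple bond between C5 and C1. C1 bears a hydrogen. C5 bears a methylene group. That group is attached to a six-membered ring with one ring nitrogen.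

As drawn, from left to right, this step is a 1,3-dipolar cycloaddition of nitrous oxide to an alkyne.

Two new bonds are drawn, and the drawing fixes which atoms pair up: O3 meets C5, and N7 meets C1. In the product, `c1cncc(C[c:5]2[o:3][n:2][n:7][cH:1]2)c1`, the five atoms are closed into one ring that runs O3, N2, N7, C1, C5 and back to O3. The methylene group stays on C5, and C1 keeps its hydrogen. N2 and N7 carry no formal charge in this ring.

The level is B3LYP-D3(BJ)/def2-SVP in the gas phase, the energies are given in electronic energy and a barrier is counted from the complex of the two partners, unless something else is named. By bond order is meant the Wiberg bond order in the IAO basis, by charge the IAO charge.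

The atoms to watch along the path are O3 with C5 and N7 with C1: at 2% of the stretch of the path in which the bonds change, the electronic energy at B3LYP-D3(BJ)/def2-SVP in the gas phase is 17.2 kcal/mol above the complex of the two partners, with O3-C5 at 2.43 Å (bond order 0.06), N7-C1 at 2.37 Å (0.08).

Where does the transition state lie? The transition state is reached at 32% of the stretch of the path in which the bonds change.

How high is the barrier? The calculation gives a barrier that comes to 26.7 kcal/mol in electronic energy above the complex of the two partners at B3LYP-D3(BJ)/def2-SVP in the gas phase. Beside it stands a barrier that comes to 31.0 kcal/mol in electronic energy above the complex of the two partners at ωB97M-V/def2-TZVP//B3LYP-D3(BJ)/def2-SVP in the gas phase.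

How far have the two forming bonds come at the transition state? At the transition state the two forming bonds stand, on average, at 26% of their change in bond order; under 40% counts as early and over 60% as late, so it is early; the per cent of the stretch measures something else, the place on the way.

What are the lengths and bond orders of O3-C5 and N7-C1 at that place? At 32% of the stretch of the path in which the bonds change, the electronic energy at B3LYP-D3(BJ)/def2-SVP in the gas phase is 26.7 kcal/mol above the complex of the two partners, with O3-C5 at 2.17 Å (bond order 0.26), N7-C1 at 2.02 Å (0.39).

The path goes on beyond the point at 32% of that stretch: the energy there is still 69.0 kcal/mol above the minimum at the product end of the path. Between the two ends of the path the calculation finds a -42.3 kcal/mol reaction energy in electronic energy between the minima at the two ends of the path at B3LYP-D3(BJ)/def2-SVP in the gas phase.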